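Read from the drawing, the step is `C[N+:8](C)([C@@H:7](c1ccoc1)[CH:1]=[CH2:5])[O-:4]>>C[N:8](C)[O:4][CH2:5]/[CH:1]=[CH:7]\c1ccoc1`, and the groups on its reacting atoms can be taken directly from the left side. N8 bears two methyl groups and a formal positive charge, and its oxygen, O4, bears a formal negative charge. C7 is a stereocentre that carries a hydrogen and a furan ring, joined through a ring carbon with no bond to the ring oxygen. The vinyl group on C7 has C1 as its inner carbon and C5 as its methylene end, giving the chain C5, C1, C7, N8, O4 of five atoms. The step drawn here, read from left to right, is a [2,3]-Meisenheimer rearrangement of an allylic amine oxide. The left side is one molecule whose two formal charges cancel, and the right side is one molecule with no formal charges. C5-O4 forms, joining the methylene end to the oxygen, and C7-N8 breaks. In the same step, C5-C1 drops to a single bond and C1-C7 rises to a double bond. On the right, O4 links the neutral nitrogen N8 to C5, and C7 is an alkene carbon that keeps the furan ring and is a stereocentre no more. The C1-C7 double bond is drawn cis, with C5 and the furan ring on the same side. The geometries, the harmonic frequencies and the energies all come from one level, B3LYP-D3(BJ)/def2-SVP in the gas phase; both reaction energies are differences between the reactant and the product, each at its lowest located minimum, product side less reactant side; the class is one in which one molecule becomes another; each species counts as an ideal gas at 1 atm, 298.15 K; what is called the entropy term is minus the temperature times the change of entropy: plus where entropy is lost, minus where it is gained. For this step the calculation gives a reaction energy of -17.2 kcal/mol in electronic energy and of -18.4 kcal/mol in free energy: its correction is -1.2 kcal/mol. The number of molecules stays the same, so translation and nearly all rotation carry over: the entropy term alone comes to -1.4 kcal/mol; the rest of the correction, +0.2 kcal/mol, is zero-point energy and thermal enthalpy. Over 17,607 computed steps of every class in which one molecule becomes another (up to 26 non-hydrogen atoms), +0.1 kcal/mol is the median correction, and from -1.6 kcal/mol to +3.1 kcal/mol lie four in five; where no class is known, the rule by the count of molecules adds nothing to the electronic reaction energy; keep a margin of 3.0 kcal/mol. In this class by itself 91 steps are counted: a median correction of -1.8 kcal/mol, with four in five from -2.5 kcal/mol to -1.0 kcal/mol; this step lies inside that range. To estimate the reaction energy in free energy of a further step of this class, take 1.8 kcal/mol off its electronic reaction energy and allow a margin of 0.8 kcal/mol (how far that range reaches from its median: at least four in five of the counted steps stay within that margin); a margin here is on the correction alone, not on the reaction energy's own accuracy. Here the rule by the count of molecules leaves -17.2 kcal/mol as it stands, and the calculation gives -18.4 kcal/mol: a gap of 1.2 kcal/mol, inside that rule's margin of 3.0 kcal/mol. The class's rule on this step: -17.2 kcal/mol less 1.8 kcal/mol gives -19.0 kcal/mol, which lies 0.6 kcal/mol from the computed -18.4 kcal/mol, inside the class's margin of 0.8 kcal/mol; on this step the class's rule is the closer of the two.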